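Two bonds have to be made in `O=C1CC[N+:8](=[CH2:5])[N-:4]1.COC(=O)C[N:7]=[CH2:3]>>COC(=O)C[N:7]1[CH2:5][N:8]2CCC(=O)[N:4]2[CH2:3]1`: C5-N7 and N4-C3. In the same step, C5-N8 drops to a single bond and N7-C3 drops to a single bond. The step drawn here, read from left to right, is a 1,3-dipolar cycloaddition of an azomethine imine to an imine.

On the left stands `[CH2:5]=[N+:8]1CCC(=O)[N-:4]1`, a five-membered ring with a carbonyl group. N4 sits next to that carbonyl and carries the negative charge, while N8 carries the positive charge and the methylene end C5. The imine `[CH2:3]=[N:7]CC(=O)OC` offers its own methylene end, C3, on N7, and N7 also bears a methylene group that carries the ester group. The product `COC(=O)C[N:7]1[CH2:5][N:8]2CCC(=O)[N:4]2[CH2:3]1` has a new five-membered ring, made of N7, C5, N8, N4 and C3, fused to the old ring through the nitrogen-nitrogen bond.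

Planning a reaction like this, I want answers to a few plain questions. How high is the barrier? How much energy comes out over the whole step? And how far does each answer depend on the level of theory?

The saddle point, which has the exo shape, and the minima on both sides were optimised at B3LYP-D3(BJ)/def2-SVP. Every other level here is a single point on those structures. What follows is electronic energy at B3LYP-D3(BJ)/def2-SVP in the gas phase, with each barrier counted from the separated molecules, wherever nothing else is named.

The climb to the saddle point comes out as a 1.8 kcal/mol barrier at B3LYP-D3(BJ)/def2-SVP in the gas phase, in electronic energy, above the separated molecules. The whole step comes out with a -36.4 kcal/mol reaction energy at B3LYP-D3(BJ)/def2-SVP in the gas phase, in electronic energy, between the separate, relaxed molecules of the two sides. The calculation also has a 16.9 kcal/mol barrier at B3LYP-D3(BJ)/def2-SVP in the gas phase, in electronic energy, above the complex of the two partners. Counted from the complex of the two partners the barrier in electronic energy at B3LYP-D3(BJ)/def2-SVP in the gas phase is 15.1 kcal/mol higher than counted from the separated molecules. One caution: in a basis of this size each partner borrows the other's basis functions once the two are close, which lowers the complex and the transition state by a few kcal/mol against the separated molecules (basis-set superposition).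

Now the same structures go to M06-2X/6-311+G(d,p) as a single point. The climb is now a 5.5 kcal/mol barrier at M06-2X/6-311+G(d,p)//B3LYP-D3(BJ)/def2-SVP in the gas phase, in electronic energy, above the separated molecules. How far is that from the number we started with? From B3LYP-D3(BJ)/def2-SVP to M06-2X/6-311+G(d,p)//B3LYP-D3(BJ)/def2-SVP the barrier, counted from the separated molecules, rises by 3.7 kcal/mol; both barriers are in electronic energy in the gas phase. For the whole step, this single point yields a -38.2 kcal/mol reaction energy at M06-2X/6-311+G(d,p)//B3LYP-D3(BJ)/def2-SVP in the gas phase, in electronic energy, between the separate, relaxed molecules of the two sides.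

The remaining single point on these structures uses ωB97X-D/6-311+G(d,p). Here the saddle point sits at a 7.1 kcal/mol barrier at ωB97X-D/6-311+G(d,p)//B3LYP-D3(BJ)/def2-SVP in the gas phase, in electronic energy, above the separated molecules, and the whole step comes to a -37.9 kcal/mol reaction energy at ωB97X-D/6-311+G(d,p)//B3LYP-D3(BJ)/def2-SVP in the gas phase, in electronic energy, between the separate, relaxed molecules of the two sides. And the distance from the starting number? From B3LYP-D3(BJ)/def2-SVP to ωB97X-D/6-311+G(d,p)//B3LYP-D3(BJ)/def2-SVP the barrier, counted from the separated molecules, rises by 5.3 kcal/mol; both barriers are in electronic energy in the gas phase.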